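Notes on a pair of hydrogen shifts. The 4-bromophenyl member: `Brc1ccc(C(c2ccc(Br)cc2)[S@H+:4][SiH2-:9])cc1>>Brc1ccc(C(c2ccc(Br)cc2)[S:4][SiH3:9])cc1`. The ethyl member: `CCC(CC)[S@@H+:4][SiH2-:9]>>CCC(CC)[S:4][SiH3:9]`.

As drawn, from left to right, either reaction is a shift of a hydrogen from sulfur to silicon in the Lewis adduct of a silylene with a single thiol molecule, the second half of the insertion into the S-H bond, computed in the gas phase.

Same in both: the reacting core. S4 carries H4, is bonded to Si9 and to one carbon, and has a formal plus charge as drawn. Si9 carries two hydrogens besides its bond to S4 and has a formal minus charge. Each reactant is neutral overall, with the two opposite charges on neighbouring atoms. The bond changes are the same too: Si9-H4 forms and S4-H4 breaks, in the same step. Sulfur and silicon stay joined in the drawing, and the carbon stays on S4.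

The difference is one group. The carbon on S4 carries one hydrogen and two identical substituents: two 4-bromophenyl rings in the 4-bromophenyl member, two ethyl groups in the ethyl member. Each ring is attached to that carbon through one ring atom, and its bromine sits on the ring atom opposite. The carbon has no label, and none of its bonds forms or breaks in the drawing. The changed groups sit on this carbon, which is next to S4, with Si9 beyond S4. They are on neither of the atoms that exchange H4. Each product is uncharged as drawn: S4 is a sulfur with two bonds, to that carbon and to Si9, and Si9 carries three hydrogens, the former H4 among them.

Gaps of 1.0 kcal/mol or less are left uncalled; the numbers compared are electronic energies at B3LYP-D3(BJ)/def2-SVP; for either member a barrier is the height above the reactant at its lowest located minimum; both media use one set of geometries, optimised in the gas phase.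

In the gas phase, the 4-bromophenyl member has a barrier of 14.7 kcal/mol and the ethyl member one of 16.3 kcal/mol; the 4-bromophenyl member's is the lower by 1.6 kcal/mol.

In a conductor-like polarizable continuum model of acetonitrile the barrier is 18.9 kcal/mol for the 4-bromophenyl member and 20.6 kcal/mol for the ethyl member: the two lie 1.7 kcal/mol apart, and the 4-bromophenyl member has the lower barrier.

The change from the gas phase to the conductor-like model of acetonitrile moves the 4-bromophenyl member's barrier by +4.2 kcal/mol and the ethyl member's by +4.3 kcal/mol; the ethyl member's barrier less the 4-bromophenyl member's makes a gap of +1.6 kcal/mol before the change and of +1.7 kcal/mol after, a move of 0.1 kcal/mol.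

With 123 pairs of 117 reactions of this class counted, barriers move by 4.0 kcal/mol in the median, gaps by 0.5 kcal/mol, each taken without its sign; in eight of ten pairs the gap moves by 0.9 kcal/mol at most; of the 50 pairs whose gap is called in the gas phase, the order in the conductor-like model of acetonitrile is the same in 31, the reverse in none and too close to call in 19; the class's count takes in this pair too.

Should a further pair of this class come up, what the gap is in the gas phase serves as the estimate in the conductor-like model of acetonitrile, and eight of ten stay within 0.9 kcal/mol of that; a barrier by itself moves by 4.0 kcal/mol in the median, at least twice as far as a gap (0.5 kcal/mol); none of these numbers says how accurate the continuum model is.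

Worked on this pair: a move of 0.1 kcal/mol, within the allowance of 0.9 kcal/mol; and the order stands: the lower barrier is the 4-bromophenyl member's in the gas phase and in the conductor-like model of acetonitrile.

How often such an estimate holds was counted on some computed cases of the class; for further cases it may hold less often.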